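`N#C[C:1]1=[C:3](C#N)[C@@:10]2(c3ccccc3Cl)[CH:5]=[CH:8][C@@H:2]1[CH2:4][CH2:6]2`

Two cyano groups sit on the neighbouring carbons C1 and C3, one on each, and an ortho-chlorophenyl group sits on C10, the bridgehead next to C3. The other bridgehead, C2, stands next to C1 and carries a hydrogen. The reaction as drawn is `N#C[C:1]1=[C:3](C#N)[C@@:10]2(c3ccccc3Cl)[CH:5]=[CH:8][C@@H:2]1[CH2:4][CH2:6]2>>N#C[c:1]1[c:3](C#N)[c:10](-c2ccccc2Cl)[cH:5][cH:8][cH:2]1.[CH2:4]=[CH2:6]`.

Take the starting material `N#C[C:1]1=[C:3](C#N)[C@@:10]2(c3ccccc3Cl)[CH:5]=[CH:8][C@@H:2]1[CH2:4][CH2:6]2` apart by eye. C10 and C2 are joined by three two-carbon bridges: C3 and C1 with their cyano groups, C5 and C8 with a hydrogen on each, and the saturated pair C6 and C4. The cyano bridge, the bridge of C5 and C8 and the two bridgeheads make up a six-membered ring, and this ring holds two double bonds, C3-C1 and C8-C5. The saturated bridge is what stands between that ring and a benzene ring.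

Now follow the arrow. C10-C6 and C2-C4 break, and these are the only two bonds that break. C4-C6 rises to a double bond, so the saturated bridge comes off as ethene, `C=C`. In the ring, C10-C3, C10-C5, C1-C2 and C2-C8 gain double-bond character, and C3-C1 and C8-C5 become bonds of the benzene ring in `N#Cc1cccc(-c2ccccc2Cl)c1C#N`. Both bridgeheads go from four neighbours to three. Read from right to left, the drawing is a Diels-Alder addition of ethene across a benzene ring, so the step as written is a reverse Diels-Alder reaction. The substituents stay where they were, which leaves the two cyano groups and the ortho-chlorophenyl group on three neighbouring ring carbons. How high is the saddle point on the way to ethene?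

No structure was relaxed in a solvent: each number there rests on single points at the gas-phase geometries and is set against the gas phase; energies are electronic, at B3LYP-D3(BJ)/def2-SVP, the barrier counted from the minimum at the reactant end of the path; 0.5 kcal/mol or less counts as about the same. In the calculation, the loss of ethene has a barrier of 30.0 kcal/mol in the gas phase. With the conductor-like model, acetonitrile lowers the barrier by 1.1 kcal/mol; toluene lowers it by 0.5 kcal/mol: the second counts as about the same as in the gas phase. C10 bears the ortho-chlorophenyl group on both sides of the arrow. With SMD, acetonitrile lowers the barrier by 0.6 kcal/mol; toluene raises it by 0.1 kcal/mol: the second counts as about the same as in the gas phase. The two continuum models part most for toluene: SMD gives a barrier 0.6 kcal/mol higher than the conductor-like model. The charges are IAO charges. The labelled atoms are the eight carbons of the three bridges and the two bridgeheads: C10-C6 and C2-C4 break at them, C4-C6 rises to a double bond, and the six bonds of the ring change their order. At the transition state the labelled atoms bear about as much charge, signs aside, as at the reactant end of the path. Of every 100 steps computed alike whose labelled atoms bear about as much charge, signs aside, at the transition state, acetonitrile in the conductor-like model lowers the barrier in 46, leaves it about the same in 36 and raises it in 18: this step is one of the 46 with the lower barrier; in SMD acetonitrile lowers this step's barrier.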